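Start with the groups on the atoms that will react. The nitrogen partner is `CC[N-:1]/[N+:3](C)=[N:5]/C`, a chain of three nitrogens. The end atom N1 carries an ethyl group and is drawn as the anion. The middle atom N3 carries a methyl group and is drawn as the cation, joined to N5 by a double bond. The far end, N5, carries a methyl group of its own. The other molecule is propyne, `C[C:6]#[CH:8]`. Its triple bond runs between C6, which bears a methyl group, and C8, which bears a hydrogen.

Which end of the chain meets which end of the triple bond? Two bonds form in either case, and the pairing is what separates the paths. Path 1 is `CC[N-:1]/[N+:3](C)=[N:5]/C.C[C:6]#[CH:8]>>CC[N:1]1[N:3](C)[N:5](C)[CH:8]=[C:6]1C`: N5-C8 forms and N1-C6 forms. Path 2 is `CC[N-:1]/[N+:3](C)=[N:5]/C.C[C:6]#[CH:8]>>CC[N:1]1[N:3](C)[N:5](C)[C:6](C)=[CH:8]1`: N5-C6 forms and N1-C8 forms. Both close a five-membered ring of three nitrogens and two carbons. In each ring N5-N3 drops to a single bond, and the link between C6 and C8 is drawn double. The product of path 1, `CC[N:1]1[C:6](C)=[CH:8][N:5](C)[N:3]1C`, has the methyl-bearing C6 next to the ethyl-bearing N1. The product of path 2, `CC[N:1]1[CH:8]=[C:6](C)[N:5](C)[N:3]1C`, has C6 next to the methyl-bearing N5, and the hydrogen-bearing C8 next to N1.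

Which pairing should meet the lower barrier? From the structures the forecaster expected N1 to be the nucleophilic end of the chain (probably a mistake, as resonance makes the two ends nearly equivalent) and to lead the bond formation. The forecaster reasoned that the methyl group would polarise the triple bond and make the terminal C8 the more electrophilic carbon, which is probably backwards, as a methyl donor tends to make the terminal carbon the more nucleophilic one. On those premises, the forecaster expected that N1 and C8 would make the good match of frontier orbitals. It reasoned that path 1 would force N1 onto C6 and leave the supposedly less reactive N5 to bond to C8. The forecaster argued that the ethyl group on N1 would sit beside the alkyne methyl in path 1 and raise that barrier further. The forecaster expected that path 2 would have the lower barrier.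

For the energies, barriers are counted from the separated molecules; unless something else is named they are given in electronic energy, in the gas phase, at ωB97M-V/def2-TZVP//B3LYP-D3(BJ)/def2-SVP. On the two barriers, the blind forecast that path 2 would have the lower barrier does not hold: the barrier in electronic energy above the separated molecules at ωB97M-V/def2-TZVP//B3LYP-D3(BJ)/def2-SVP in the gas phase on path 1, 28.3 kcal/mol, and that on path 2, 28.3 kcal/mol, are about the same.

What do the transition states look like? At each of them the reacting atoms form a ring of five atoms. Charges are IAO charges and bond orders are Wiberg bond orders in the IAO basis, at B3LYP-D3(BJ)/def2-SVP. On path 1, N5-C8 has covered 33% of the way to its product bond order at the transition state of path 1, and N1-C6 has covered 27% of the way to its product bond order. By this measure, the guess that N1 would lead the bond formation does not hold on this path. Path 2 has its own pair of new bonds: N5-C6 has covered 27% of the way to its product bond order at the transition state of path 2, and N1-C8 has covered 34% of the way to its product bond order. The transition state is early in both paths.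

How wide is the gap between the two saddle points? The barrier in electronic energy above the separated molecules at ωB97M-V/def2-TZVP//B3LYP-D3(BJ)/def2-SVP in the gas phase of path 2 and that of path 1 lie 0.0 kcal/mol apart, which counts as about the same. Path 2 and path 1 lie too close to name a winner.

Where do the two transition states differ? Start with the two outer nitrogens of the chain. The charge on N5 at the transition state of path 2, -0.24 e, is more negative than that at the transition state of path 1, -0.21 e. The charge on N1 at the transition state of path 2, -0.21 e, is more positive than that at the transition state of path 1, -0.24 e. The alkyne carbons come next. Path 1 shows C8 with a charge of -0.22 e at the transition state of path 1 and C6 with a charge of -0.03 e. Path 2 shows C8 with a charge of -0.22 e at the transition state of path 2 and C6 with a charge of -0.03 e.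

What of the two five-membered rings themselves? In the calculation, the reaction energy in electronic energy between the separate, relaxed molecules of the two sides at ωB97M-V/def2-TZVP//B3LYP-D3(BJ)/def2-SVP in the gas phase on path 1, -53.4 kcal/mol, and that on path 2, -53.5 kcal/mol, are about the same.

A second pair of barriers completes the comparison: the barrier in electronic energy above the separated molecules at B3LYP-D3(BJ)/def2-SVP in the gas phase on path 1, 23.6 kcal/mol, and that on path 2, 23.5 kcal/mol, are about the same.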